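Student: In `CC[C:5]([N-:3][N+:6]#[C:4]C)=[O:9]>>CC[c:5]1[n:3][n:6][c:4](C)[o:9]1`, which bonds have to be made and broken, and what does the barrier come to?

Tutor: Take the bonds by their labels. C4-O9 is the bond that has to be made, while N3-C5, C4-N6 and C5-O9 are the bonds that change order. As drawn, from left to right, this step is a ring closure of an N-acyl nitrile imine to a 1,3,4-oxadiazole. Both sides hold the same atoms, and no bond is broken outright.

Now read the reactant along its backbone, an open chain that runs from O9 through C5, N3 and N6 to C4. O9 is doubly bonded to C5, and C5 also bears an ethyl group. N3 is the nitrogen joined to C5, and it carries the formal negative charge. Its neighbour N6 carries the formal positive charge and is triply bonded to C4. C4 bears a methyl group. The two formal charges stand on adjacent nitrogens, and the molecule as a whole is neutral. The two ends of the backbone are O9 and C4, and these are the atoms that the new bond joins.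

Three changes of order go with that new bond, if the product ring is written with localised bonds. C5-O9 drops to a single bond. N3-C5 rises to a double bond. C4-N6, triple in the reactant, is a double bond in the product.

What is new in the product, `CC[c:5]1[n:3][n:6][c:4](C)[o:9]1`, is a five-membered ring closed by C4-O9. O9 now stands between C4 and C5, and the ring carries no formal charges.

Electronic energies in the gas phase, barriers from the reactant at its lowest located minimum; both levels on geometries from B3LYP-D3(BJ)/def2-SVP. This step's barrier reads 7.7 kcal/mol at B3LYP/def2-SVP and 6.9 kcal/mol at B3LYP-D3(BJ)/def2-SVP, a move by -0.8 kcal/mol. The class's own record, 97 steps computed alike: a median move of -1.1 kcal/mol, eight of ten from -1.2 kcal/mol to -0.8 kcal/mol: this step lies at the upper edge of that span. For a next step of this class computed alike: add the class's median to the barrier at B3LYP/def2-SVP and allow for 0.3 kcal/mol: in eight of ten or more of these steps the sum lay that near the barrier at B3LYP-D3(BJ)/def2-SVP. For this step the sum is 6.6 kcal/mol and the barrier at B3LYP-D3(BJ)/def2-SVP 6.9 kcal/mol: 0.3 kcal/mol apart, within the allowance; taken as it is, the barrier at B3LYP/def2-SVP misses that at B3LYP-D3(BJ)/def2-SVP by 0.8 kcal/mol; this step is one of the 97 steps counted.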